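Six atoms make up the ring in which the bonds change at the saddle point, and a sceptic begins by asking which six. The reaction as drawn names them: `C[C:1](=[CH2:6])[C:2](F)=[CH2:5].C1COC([CH:8]=[O:9])O1>>C[C:1]1=[C:2](F)[CH2:5][O:9][C@H:8](C2OCCO2)[CH2:6]1`. Reading the labels, C5, C2, C1 and C6 are the four carbons of the diene chain, with fluorine on C2 and a methyl group on C1. C8 and O9 are the carbon and oxygen of the aldehyde group, and C8 carries a five-membered ring with two oxygens. The new bonds are C6-C8 and C5-O9. C1-C2 rises to a double bond, while C6-C1, C2-C5 and C8-O9 each drop to a single bond. As drawn, from left to right, this step is a hetero-Diels-Alder reaction of a diene with a heterodienophile.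

What has to be known next is where any energy for this step comes from. The saddle point and the minima on both sides were optimised at B3LYP-D3(BJ)/def2-SVP, and every other level here is a single point on those geometries. The terms of the count need stating: unless something else is named, barriers are counted from the separated molecules and given in electronic energy, in the gas phase, at B3LYP-D3(BJ)/def2-SVP. Two questions are open. How high is the barrier, and what is the energy of the whole step? A third stands behind them: how far does each answer differ from level to level?

The calculation gives a 14.6 kcal/mol barrier in electronic energy above the separated molecules at B3LYP-D3(BJ)/def2-SVP in the gas phase. For the two sides of the step it yields a reaction energy of -32.4 kcal/mol in electronic energy between the separate, relaxed molecules of the two sides at B3LYP-D3(BJ)/def2-SVP in the gas phase.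

What do the same structures give elsewhere? The first single point comes to a 17.6 kcal/mol barrier in electronic energy above the separated molecules at M06-2X/6-31G(d)//B3LYP-D3(BJ)/def2-SVP in the gas phase. The two sides stand at a reaction energy of -37.7 kcal/mol in electronic energy between the separate, relaxed molecules of the two sides at M06-2X/6-31G(d)//B3LYP-D3(BJ)/def2-SVP in the gas phase. How large is the shift? In electronic energy in the gas phase, the change from B3LYP-D3(BJ)/def2-SVP to M06-2X/6-31G(d)//B3LYP-D3(BJ)/def2-SVP raises the barrier, counted from the separated molecules, by 3.0 kcal/mol.

Next comes the same method with a second basis set. Here the saddle point lies at a 20.1 kcal/mol barrier in electronic energy above the separated molecules at M06-2X/6-311+G(d,p)//B3LYP-D3(BJ)/def2-SVP in the gas phase. The step as a whole has a reaction energy of -33.0 kcal/mol in electronic energy between the separate, relaxed molecules of the two sides at M06-2X/6-311+G(d,p)//B3LYP-D3(BJ)/def2-SVP in the gas phase. And the shift? In electronic energy in the gas phase, the change from B3LYP-D3(BJ)/def2-SVP to M06-2X/6-311+G(d,p)//B3LYP-D3(BJ)/def2-SVP raises the barrier, counted from the separated molecules, by 5.5 kcal/mol.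

One single point remains, with a different functional on that same basis set. It returns a 20.4 kcal/mol barrier in electronic energy above the separated molecules at ωB97X-D/6-311+G(d,p)//B3LYP-D3(BJ)/def2-SVP in the gas phase. Between the two sides the calculation finds a reaction energy of -31.6 kcal/mol in electronic energy between the separate, relaxed molecules of the two sides at ωB97X-D/6-311+G(d,p)//B3LYP-D3(BJ)/def2-SVP in the gas phase. The sceptic's last question is the shift once again. In electronic energy in the gas phase, the change from B3LYP-D3(BJ)/def2-SVP to ωB97X-D/6-311+G(d,p)//B3LYP-D3(BJ)/def2-SVP raises the barrier, counted from the separated molecules, by 5.8 kcal/mol.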